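A: Every bond, the stereocentre in the side chain and the drawing itself stay the same on both sides of this step: `[CH2:7]1[CH2:2][N:6]([c:4]2ncc(c[n:5]2)C(NO)=O)[CH2:3][CH2:9][CH:1]1[NH:8][C@H](CO)/C=C/c1ccccc1`.

B: The moving part is the ring C2-C7-C1-C9-C3-N6. N6 is bonded to C4 of the pyrimidine, which carries a hydroxamic acid at its far edge, and C1 holds N8, the nitrogen of an arm bearing a hydroxymethyl and a styryl group.

A: What is the step?

B: The step is a piperidine ring passing out of its chair.

A: Where does the arm start?

B: N8 on C1 is equatorial in the starting chair.

A: And the method behind the figures?

B: Behind both geometries and energies stands OrbMol v2 (a neural network potential).

A: The forecaster, given only the drawing and the motion, took an all-carbon ring of the same size as the baseline and reasoned that leaving a relaxed chair meant forcing torsions through eclipsing, toward a half-chair or envelope. N6 seemed to change this a little, for its lone pair was delocalised into the electron-poor pyrimidine, which left N6 almost planar and the torsions around it softer, although the shorter carbon-nitrogen bonds partly offset that gain. The forecaster also judged that the ring had to twist while C2 and C3 stayed roughly in the aryl plane, with only mild clash against the ring nitrogens beside C4. The substituent on C1 sat far from N6, and it was pictured as pseudo-equatorial in the twist-boat, its flexible arm holding a hydrogen bond to N8 and adding only noise. The forecaster therefore settled on a barrier just below the carbocyclic value and an end state well above the start.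

B: Now the calculation. The ring begins as a chair and finishes as a twist-boat.

A: What does N6 do along the path?

B: The angle sum at N6 is about 355° in the chair, 360° at the transition state and about 360° in the twist-boat.

A: And the ring as a whole?

B: The ring's puckering amplitude reads 0.61 Å at the saddle, against 0.56 Å in the chair and 0.76 Å in the twist-boat.

A: What about the link to the pyrimidine?

B: The twist about C4-N6 (zero when flat) measures about 0° at the saddle point.

A: And the energies?

B: The measure is gas-phase electronic energy, from the starting minimum. The path crosses a saddle point 6.3 kcal/mol above the start. One initial conformer lies behind the barrier.

A: How did the forecast do there?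

B: The guess for the barrier, 9.8 kcal/mol, ended up 3.5 kcal/mol too high.

A: Where does the path end?

B: The second minimum sits 4.0 kcal/mol above the first. The guess for end minus start, 5.0 kcal/mol, turned out 1.0 kcal/mol too high.

A: What stands behind these figures?

B: The potential aims to copy ωB97M-V in def2-TZVPD. From its end, the path meets a barrier of 2.3 kcal/mol for the way back.

A: And the other chair?

B: The inverted chair lies beyond this step and was left out.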